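Seeing `Br/[CH:7]=[CH:6]/[CH:9]=[CH2:3].O=C1C=C(Br)C(=O)[CH:8]=[CH:5]1>>O=C1C=C(Br)C(=O)[C@@H:8]2[C@H:7](Br)[CH:6]=[CH:9][CH2:3][C@H:5]12`, the forecaster reasoned that the two ends of the diene would not behave alike. The step drawn here, read from left to right, is a Diels-Alder reaction. Partner A is `[CH2:3]=[CH:9]/[CH:6]=[CH:7]/Br`, which bears C3, C6, C7 and C9, and partner B is `O=C1[CH:5]=[CH:8]C(=O)C(Br)=C1`, which bears C5 and C8.

The drawn structures settle what must change. In partner A the chain runs from the methylene end C3 through C9 and C6 to C7, and C7 carries a bromine atom. Partner B is a six-membered ring with two carbonyl groups. C5 and C8 are the two ring carbons joined by the double bond that bears no bromine, C5 is bonded to one carbonyl carbon and C8 to the other, and the bromine stands on the other ring double bond. In the product C3-C5 and C7-C8 are new bonds, and a new six-membered ring closes through C3, C9, C6, C7, C8 and C5. C9-C6 rises to a double bond, while C3-C9, C6-C7 and C5-C8 each drop to a single bond. Both bromine atoms stay where they were drawn.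

The forecaster pictured C3 as a bare methylene end that could approach its partner closely. It reasoned that the bromine on C7 would impede the approach at that end. The forecaster argued that the ring of partner B would be strongly short of electrons. It judged the bromine of partner B too remote from C5 and C8 to bias them more than mildly. The forecaster concluded that C3-C5 would be considerably more advanced and the shorter of the two, and that C7-C8 would stay distinctly longer. The forecaster inferred an early transition state, since bond formation would be only partial and the product should lie at a much lower energy. It thought partner B a good dienophile and expected the bromine on partner A to offset part of that gain.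

The lengths are the natural place to start, and they are read at the saddle point. At the methylene end the optimised structure has a C3-C5 distance of 2.07 Å at the transition state. The forecast of 2.12 Å for C3-C5 is 0.05 Å longer than the calculated value and counts as a hit. The bromine-bearing end shows a C7-C8 distance of 2.39 Å, and the forecast of 2.48 Å for C7-C8 is 0.09 Å longer than the calculated value and counts as a hit. The product end of the path gives the reference, with a C3-C5 distance of 1.53 Å at the product end of the path and a C7-C8 distance of 1.54 Å.

Lengths are one measure, and electronic structure offers another. For this next question, by bond order is meant the Wiberg bond order in the IAO basis, by charge the IAO charge, at B3LYP-D3(BJ)/def2-SVP. The transition state holds C3-C5 with a bond order of 0.45 at the transition state and C7-C8 with a bond order of 0.28. The bonds of the original chain show C9-C6 with a bond order of 1.42, C3-C9 with a bond order of 1.40 and C6-C7 with a bond order of 1.45. In partner B the ring bond between the reacting carbons has C5-C8 with a bond order of 1.38. C3-C5 has made 44% of its change in bond order, and C7-C8 has made 28% of its change in bond order. On average the two forming bonds stand at 36% of their change in bond order. The path has a single stage. On the position of the transition state along that path, the blind forecast that the transition state would be early holds: the transition state is early.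

The charges of the two partners come next. Partner A has given up 0.19 e of charge at the transition state, and partner B has taken up 0.19 e of charge at the transition state. The frontier orbitals place the HOMO of partner A at -6.5 eV at B3LYP-D3(BJ)/def2-SVP opposite the LUMO of partner B at -3.9 eV at B3LYP-D3(BJ)/def2-SVP. Between the orbitals of the partners, the gap from the HOMO of partner A to the LUMO of partner B at B3LYP-D3(BJ)/def2-SVP, 2.6 eV, is smaller than the gap from the HOMO of partner B to the LUMO of partner A at B3LYP-D3(BJ)/def2-SVP, 6.4 eV.

Energies are the remaining matter, and for them unless something else is named, an energy here is an electronic energy at ωB97M-V/def2-TZVP on geometries from B3LYP-D3(BJ)/def2-SVP in the gas phase and a barrier is counted from the separated molecules. Across the whole step the calculation finds a reaction energy of -44.5 kcal/mol between the separate, relaxed molecules of the two sides, in electronic energy at ωB97M-V/def2-TZVP//B3LYP-D3(BJ)/def2-SVP in the gas phase. Each partner pays a price for its distorted shape at the transition state. Partner A carries an electronic distortion energy of partner A of 21.4 kcal/mol at B3LYP-D3(BJ)/def2-SVP in the gas phase. For partner B the figure is an electronic distortion energy of partner B of 11.2 kcal/mol at B3LYP-D3(BJ)/def2-SVP in the gas phase. Set against these is an electronic interaction energy of -26.6 kcal/mol between the two distorted partners at the transition state at B3LYP-D3(BJ)/def2-SVP in the gas phase. The 21.4 kcal/mol of electronic energy to distort partner A, the 11.2 kcal/mol of electronic energy to distort partner B and the electronic interaction energy of -26.6 kcal/mol between them add up to the barrier of 6.0 kcal/mol in electronic energy above the separated molecules at B3LYP-D3(BJ)/def2-SVP in the gas phase. Last comes a barrier of 13.4 kcal/mol above the separated molecules, in electronic energy at ωB97M-V/def2-TZVP//B3LYP-D3(BJ)/def2-SVP in the gas phase. The blind forecast of 18.0 kcal/mol for the barrier in electronic energy above the separated molecules at ωB97M-V/def2-TZVP//B3LYP-D3(BJ)/def2-SVP in the gas phase lies 4.6 kcal/mol over the calculated value.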